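The reactant `F[C:6]1(CC2CCC2)[N:5]=[N:4]1` carries two groups on its ring carbon C6: a fluorine atom and a methylene group that leads on to a four-membered carbocycle. C6, N5 and N4 make up a three-membered ring, with N5 and N4 drawn as a double bond. The step under discussion is `F[C@:6]1(CC2CCC2)[N:5]=[N:4]1>>F[C:6]CC1CCC1.[N:5]#[N:4]`. The step drawn here, read from left to right, is a loss of dinitrogen from a diazirine to a carbene. As drawn, two bonds break, C6-N5 and C6-N4. The two nitrogen atoms leave as a molecule of their own, and C6 keeps the fluorine atom and the methylene group.

The saddle point and the minima on both sides were optimised at B3LYP-D3(BJ)/def2-SVP; each other level discussed here is a single point on those structures. Two questions are open for this case. How high is the barrier at each level, and how far apart do the levels place it? What follows is electronic energy at B3LYP-D3(BJ)/def2-SVP in the gas phase, with each barrier counted from the reactant at its lowest located minimum, wherever nothing else is named. On the geometry's own level, the saddle point stands at a 35.6 kcal/mol barrier at B3LYP-D3(BJ)/def2-SVP in the gas phase, in electronic energy, above the reactant at its lowest located minimum.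

The first of the other levels differs from the geometry's own in its basis set alone. Its single point yields a 31.8 kcal/mol barrier at B3LYP-D3(BJ)/def2-TZVP//B3LYP-D3(BJ)/def2-SVP in the gas phase, in electronic energy, above the reactant at its lowest located minimum. The second level shares that basis set and has another functional. For this saddle point it returns a 39.0 kcal/mol barrier at M06-2X/def2-TZVP//B3LYP-D3(BJ)/def2-SVP in the gas phase, in electronic energy, above the reactant at its lowest located minimum.

The two sides of the step can be compared in the same order, with the carbene and dinitrogen taken apart from each other. The geometry's own level assigns the step a 14.3 kcal/mol reaction energy at B3LYP-D3(BJ)/def2-SVP in the gas phase, in electronic energy, between the separate, relaxed molecules of the two sides. The first single point assigns it a 7.3 kcal/mol reaction energy at B3LYP-D3(BJ)/def2-TZVP//B3LYP-D3(BJ)/def2-SVP in the gas phase, in electronic energy, between the separate, relaxed molecules of the two sides. The second assigns it a 10.9 kcal/mol reaction energy at M06-2X/def2-TZVP//B3LYP-D3(BJ)/def2-SVP in the gas phase, in electronic energy, between the separate, relaxed molecules of the two sides.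

The remaining matter is the distance between the barriers, taken level by level for this one saddle point. For the change of basis set, with B3LYP-D3(BJ)/def2-SVP as the reference, B3LYP-D3(BJ)/def2-TZVP//B3LYP-D3(BJ)/def2-SVP gives a barrier, counted from the reactant at its lowest located minimum, that is 3.8 kcal/mol lower, in electronic energy in the gas phase. For the second single point, with B3LYP-D3(BJ)/def2-SVP as the reference, M06-2X/def2-TZVP//B3LYP-D3(BJ)/def2-SVP gives a barrier, counted from the reactant at its lowest located minimum, that is 3.4 kcal/mol higher, in electronic energy in the gas phase.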